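Shown the reaction `C1C[NH+:5](CC1)[C@@](c1c(cc(C#CC(C)(C)C)s1)N(C(C)C)C(C1CCCCCC1)=O)(OCC(F)(F)F)[O-:2].c1ccc[nH:10][c:4]1=[O:1]>>[OH:2][C@@](OCC(F)(F)F)(c1c(N(C(C)C)C(=O)C2CCCCCC2)cc(s1)C#CC(C)(C)C)[N:5]1CCCC1.c1[n:10][c:4](ccc1)[OH:1]`, the forecaster reasoned that a charge-separated species would be poorly stabilised in the gas phase.

The change drawn is a proton relay through 2-pyridone which converts a zwitterionic tetrahedral adduct into the neutral form.

What differs between the drawings? In the reactants O2 carries the negative charge, N5 carries the positive charge and bears H5, N10 bears H10, and O1 is double-bonded to C4. In the products the former H10 is bonded to O2 and the former H5 to O1. O2-H10 and H5-O1 form, while N5-H5 and N10-H10 break.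

How high should the barrier be? The forecaster expected neutralising the adduct to release a great deal of energy. It judged that O2 would remain a strong base despite the trifluoroethoxy group. It thought the proton on N5 would be very acidic. The forecaster pictured the pyridone bridging the two charged centres, and it expected few heavy-atom changes beyond a tightening of that bridge. The cost should come mainly from moving two protons in a coordinated way and from losing some stabilisation of the pyridone ring.

Where should H10 stand at the transition state? The forecaster reasoned that the charge on O2 would pull H10 first. It expected H5 to come next as O1 grew electron rich. The forecaster argued that the step would be early overall but that the transfer of H10 would be well advanced. It reasoned that N10-H10 would begin stretched. H10 should lie between N10 and O2, slightly closer to N10.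

Now the calculation. The origin of both energies and geometries is OrbMol v2, a neural network potential. Energies are gas-phase electronic energy, counted from the minimum on the reactant side; at the reactant end the molecules lie together as a single complex.

How high is the climb? The computation shows a 4.9 kcal/mol barrier. The blind guess of 3.5 kcal/mol for the barrier proved 1.4 kcal/mol too low. Just one starting conformer and arrangement of the partners was followed.

What of H5? The computed structures have N5-H5 measuring 1.05 Å in the path's first minimum and N5-H5 measuring 1.11 Å at the transition state. On the oxygen side of that proton stand H5-O1 measuring 1.00 Å at the product end and H5-O1 measuring 1.45 Å at the transition state.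

How far have the bonds around H5 changed? The bond orders are of Wiberg's kind, from GFN2-xTB. The saddle point shows N5-H5 with a bond order of 0.67 at the saddle point and H5-O1 with a bond order of 0.22. In the pyridone it has O1-C4 with a bond order of 1.35.

And H10? Its bonds at the transition state show N10-H10 with a bond order of 0.37 and O2-H10 with a bond order of 0.50. On the nitrogen side, the optimised structures have N10-H10 measuring 1.05 Å at the path's reactant end and N10-H10 measuring 1.34 Å in the transition state. The guess of 1.21 Å for N10-H10 lay 0.13 Å too short.

On the oxygen side stand O2-H10 measuring 0.99 Å at the product end and O2-H10 measuring 1.15 Å in the transition structure. The guess of 1.29 Å for O2-H10 came out 0.14 Å too long. The potential approximates ωB97M-V with def2-TZVPD. To agree with DFT on similar steps, the energy of the saddle point was lowered by three tenths of a kcal/mol. Electronic energies contain no zero-point energy, and a hydrogen moves in this step.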